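I begin with the step as drawn: `O=c1n(c2[nH]c(nc2c(=O)n1CCC)-c1cn[c:2]([O-:1])cc1)CCC.C([CH2:8][Br:5])=C>>C(Cn1c(n(c2[nH]c(nc2c1=O)-c1cn[c:2]([O:1][CH2:8]C=C)cc1)CCC)=O)C.[Br-:5]`. The forecaster pictured O1 attacking C8 from behind and expelling bromide. The change drawn is a substitution of halide by an aryloxide.

I read the structures for myself. The substrate carries O1 on C2 of a six-membered ring that holds one nitrogen. O1 bears the formal negative charge. The allyl bromide carries Br5 on C8, a methylene next to the vinyl group. O1-C8 forms. C8-Br5 breaks.

Now the forecaster's reasoning. The forecaster reasoned that the charge would be shared between O1, the ring nitrogen and the ring carbons. It reasoned that the fused ring substituent would pull density further away. The forecaster judged this anion to be a moderate nucleophile. Losing that delocalisation at the transition state should cost energy. A primary carbon, a good leaving group and the adjacent vinyl group should offset much of this. The forecaster concluded that the barrier should be higher than for a small localised anion. It reasoned that allylic substitution and a good leaving group would loosen the transition state. The forecaster expected both O1-C8 and C8-Br5 to be fairly long there. It guessed one figure for the barrier and one for each of those two distances.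

I turn to the calculated values. A neural network potential named OrbMol v2 supplied the structures and energies. I fix the convention for energies: the zero is the partners' complex, in gas-phase electronic energy, except where stated.

How high is the climb? The calculation arrives at a barrier of 13.4 kcal/mol. The blind guess of 12.5 kcal/mol for the barrier was 0.9 kcal/mol too low. The path began from one starting conformer.

I check the three reacting atoms. They form an angle O1-C8-Br5 of 166° in the transition structure.

I want a measure of bonding at the transition state. GFN2-xTB gave the Wiberg bond orders and the charges. Here I read an O1-C8 bond order of 0.28 at the saddle point, a C8-Br5 bond order of 0.48 and a C2-O1 bond order of 1.42.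

Then the two partners. Across them, the substrate has given up charge at the saddle point, and the allyl bromide has taken up charge at the transition state.

I commit to the lengths one bond at a time. The bond to bromide comes up now. The optimised structures have C8-Br5 at 1.98 Å at the path's start and a C8-Br5 distance of 2.47 Å at the saddle. The guess of 2.35 Å for C8-Br5 turned out 0.12 Å too short.

One bond remains, the one to oxygen. The computed structures show an O1-C8 length of 1.43 Å at the product end and an O1-C8 distance of 2.06 Å in the transition state. The forecast of 2.02 Å for O1-C8 proved 0.04 Å too short. The potential imitates ωB97M-V with def2-TZVPD.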